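Student: What becomes of these two molecules when they join, and which bonds are new on the product side?

Tutor: Start with the groups at the reacting atoms in `[N-:6]=[N+:7]=[O:5].C[C:9]#[C:8]Cc1ccccc1>>C[c:9]1[o:5][n:7][n:6][c:8]1Cc1ccccc1`. On the left, C9 carries a methyl group and C8 carries a methylene that links it to a phenyl ring. As drawn, from left to right, this step is a 1,3-dipolar cycloaddition of nitrous oxide to an alkyne. Nitrous oxide is a chain of three atoms, N6, N7 and O5, with N7 in the middle. As drawn, N6 bears a negative formal charge, N7 a positive one, and double bonds join N7 to both neighbours. The second molecule is an alkyne with C9 and C8 as the two carbons of its triple bond. On the right stands a single molecule, an oxadiazole, whose five-membered ring runs O5, N7, N6, C8, C9 and back to O5. It bears no formal charge. Two bonds form: O5-C9 is the new bond at the methyl end of the alkyne, and N6-C8 is the new bond at its methylene end. O5-N7 drops to a single bond. C9-C8, a triple bond on the left, is a ring bond on the right.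

Reaction energies are differences between the separate, relaxed molecules of the two sides; the geometries come from B3LYP-D3(BJ)/def2-SVP and stay the same at both levels; the comparison is of electronic energies in the gas phase. The reaction energy of this step is -46.0 kcal/mol at B3LYP-D3(BJ)/def2-SVP, -40.6 kcal/mol at B3LYP-D3(BJ)/def2-TZVP; that is a shift of +5.4 kcal/mol. Among the 119 steps counted for this class, the same change of level shifts the reaction energy by +5.8 kcal/mol in the median, by +5.3 kcal/mol to +6.3 kcal/mol in eight of ten; this step, one of those counted, lies inside that span. Given a further step of the class, the reaction energy at B3LYP-D3(BJ)/def2-TZVP is estimated as the one at B3LYP-D3(BJ)/def2-SVP plus 5.8 kcal/mol, usually to within 0.5 kcal/mol, that span's farthest reach from its median; that margin is on the change of level alone. For this step the rule yields -46.0 kcal/mol plus 5.8 kcal/mol, that is -40.2 kcal/mol; the value computed at B3LYP-D3(BJ)/def2-TZVP is -40.6 kcal/mol, a gap of 0.4 kcal/mol, inside the margin; without the median shift the two values lie 5.4 kcal/mol apart.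

How often such an estimate holds was counted on some computed cases of the class; for further cases it may hold less often.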